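The question is how high the barrier of the step `CC[C:2]#[CH:6].C[B:1](C)[Cl:8]>>CC/[C:2](=[CH:6]/[Cl:8])[B:1](C)C` stands, and which number carries that name.

On the alkyne side, C2 bears an ethyl group and C6 bears one hydrogen, and the two carbons share a triple bond. On the boron side, B1 bears two methyl groups and the chlorine Cl8. Across the arrow, C2-B1 forms, C6-Cl8 forms and B1-Cl8 breaks. C2-C6 is drawn triple on the left and double on the right. As drawn, from left to right, this step is a haloboration of an alkyne, boron and the halogen adding to one side over four centres.

Two things are open. How high does the saddle point of this step stand above the separated molecules? And what becomes of that height as each kind of energy replaces the one before it?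

The setting, unless another is named: electronic energy, ωB97M-V/def2-TZVP//B3LYP-D3(BJ)/def2-SVP, the gas phase, with a barrier measured from the separated molecules. For the bare electronic energy the calculation finds a barrier that comes to 19.4 kcal/mol in electronic energy above the separated molecules at ωB97M-V/def2-TZVP//B3LYP-D3(BJ)/def2-SVP in the gas phase.

Zero-point energy is the first term to enter, and the step then has a barrier that comes to 20.7 kcal/mol in electronic energy with zero-point energy above the separated molecules at ωB97M-V/def2-TZVP//B3LYP-D3(BJ)/def2-SVP in the gas phase. Seen as a shift, going from electronic energy to electronic energy with zero-point energy at B3LYP-D3(BJ)/def2-SVP in the gas phase raises the barrier, counted from the separated molecules, by 1.3 kcal/mol.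

Enthalpy is the next kind, with a barrier that comes to 19.9 kcal/mol in enthalpy above the separated molecules at ωB97M-V/def2-TZVP//B3LYP-D3(BJ)/def2-SVP in the gas phase. Seen as a shift, going from electronic energy to enthalpy at B3LYP-D3(BJ)/def2-SVP in the gas phase moves the barrier, counted from the separated molecules, by 0.5 kcal/mol: the two values count as about the same.

Free energy comes next, and here the step has a barrier that comes to 33.5 kcal/mol in free energy (harmonic, 1 atm) above the separated molecules at ωB97M-V/def2-TZVP//B3LYP-D3(BJ)/def2-SVP in the gas phase. As a shift, going from electronic energy to free energy (harmonic, 1 atm) at B3LYP-D3(BJ)/def2-SVP in the gas phase raises the barrier, counted from the separated molecules, by 14.1 kcal/mol.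

The low modes get their own treatment next, and the step has a barrier that comes to 33.5 kcal/mol in free energy (low modes after Grimme, 1 atm) above the separated molecules at ωB97M-V/def2-TZVP//B3LYP-D3(BJ)/def2-SVP in the gas phase. In the same terms, going from electronic energy to free energy (low modes after Grimme, 1 atm) at B3LYP-D3(BJ)/def2-SVP in the gas phase raises the barrier, counted from the separated molecules, by 14.1 kcal/mol.

The standard state of a dissolved species is the reference concentration at which its free energy is quoted, in place of the reference pressure of a gas. On that footing the harmonic free energy gives a barrier that comes to 31.6 kcal/mol in free energy (harmonic, 1 M) above the separated molecules at ωB97M-V/def2-TZVP//B3LYP-D3(BJ)/def2-SVP in the gas phase. The low-mode treatment on the same footing gives a barrier that comes to 31.6 kcal/mol in free energy (low modes after Grimme, 1 M) above the separated molecules at ωB97M-V/def2-TZVP//B3LYP-D3(BJ)/def2-SVP in the gas phase. As shifts, going from electronic energy to free energy (harmonic, 1 M) at B3LYP-D3(BJ)/def2-SVP in the gas phase raises the barrier, counted from the separated molecules, by 12.2 kcal/mol, and going from electronic energy to free energy (low modes after Grimme, 1 M) at B3LYP-D3(BJ)/def2-SVP in the gas phase raises the barrier, counted from the separated molecules, by 12.2 kcal/mol.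

Where does the step lead once the saddle point is passed? The step has a reaction energy of -6.7 kcal/mol in electronic energy between the minima at the two ends of the path at B3LYP-D3(BJ)/def2-SVP in the gas phase. The step has a reaction energy of -4.7 kcal/mol in electronic energy between the minima at the two ends of the path at ωB97M-V/def2-TZVP//B3LYP-D3(BJ)/def2-SVP in the gas phase.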